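`COc1ccc([C:5]2=[CH:1][CH:6]=[CH:2][CH2:3][S:4]2)cc1>>COc1ccc([C:5](/[CH:1]=[CH:6]\[CH:2]=[CH2:3])=[S:4])cc1`

`COC(=O)[C:5]1=[CH:1][CH:6]=[CH:2][CH2:3][S:4]1>>COC(=O)[C:5](/[CH:1]=[CH:6]\[CH:2]=[CH2:3])=[S:4]`

One class holds both reactions shown: taken from left to right as drawn, either one is a six-electron ring opening of a 2H-thiopyran, in which the bond from sulfur to the saturated ring carbon breaks, to an open-chain thiocarbonyl compound with a cis middle double bond.

Both the 4-methoxyphenyl member and the methoxycarbonyl member start from a six-membered ring of one sulfur and five carbons, and both end as an open chain. On the left-hand side, S4 is joined by single bonds to the methylene carbon C3 and to C5, and the ring holds two carbon-carbon double bonds, C1-C5 and C2-C6. On the right-hand side, C5 is a thiocarbonyl carbon, attached to a chain with double bonds at C1-C6 and C2-C3 and a methylene end at C3. One bond is lost, S4-C3, and no connection appears between atoms that were unconnected on the left. S4-C5, C1-C6 and C2-C3 each rise to a double bond; C1-C5 and C2-C6 each drop to a single bond. The one group that is changed is the substituent on C5: the 4-methoxyphenyl member carries an aryl ring there, attached through a ring carbon, and the methoxycarbonyl member an ester group, attached through its carbonyl carbon. On each side the group sits directly on C5, an atom whose bonds change, and C5 is bonded to both S4 and C1.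

Reaction energies are ranked with their signs, the more negative being the lower, and not ranked at 1.0 kcal/mol or less apart; neither the level nor the medium changes: each number is a reaction energy at B3LYP-D3(BJ)/def2-SVP in the gas phase; neither kind of energy has structures of its own: structures and harmonic frequencies are those of B3LYP-D3(BJ)/def2-SVP; one definition serves both members: right-hand side less left-hand side, taken between the reactant and the product, each at its lowest located minimum; in the free energies the temperature is 298.15 K and each molecule is an ideal gas at 1 atm. For the reaction energy in electronic energy the calculation returns 14.6 kcal/mol for the 4-methoxyphenyl member and 19.2 kcal/mol for the methoxycarbonyl member; the two differ by 4.6 kcal/mol, with the 4-methoxyphenyl member the lower. In free energy the reaction energy of the 4-methoxyphenyl member is 12.5 kcal/mol and that of the methoxycarbonyl member 16.5 kcal/mol; the two differ by 4.0 kcal/mol, with the 4-methoxyphenyl member the lower. The difference, the methoxycarbonyl member's reaction energy less the 4-methoxyphenyl member's, is what a formal exchange would cost or give: the methoxycarbonyl member's reaction forwards together with the 4-methoxyphenyl member's backwards. Between electronic energy and free energy the shifts in reaction energy are -2.1 kcal/mol for the 4-methoxyphenyl member, -2.7 kcal/mol for the methoxycarbonyl member; the difference was +4.6 kcal/mol and becomes +4.0 kcal/mol: a change of 0.6 kcal/mol. For this class the count runs over 222 pairs, which draw on 205 reactions: this change of the kind of energy shifts a reaction energy by 2.8 kcal/mol and the difference within a pair by 0.3 kcal/mol, median sizes; in eight pairs out of ten the difference changes by at most 0.6 kcal/mol; ranking is possible in electronic energy for 181 pairs: in free energy the ranking comes out the same in 171, opposite in none, too close to call in 10; this pair is part of that count. For a pair of the class that was not counted, estimate the difference in free energy by the one in electronic energy; eight times out of ten the two lie within 0.6 kcal/mol; the ranking is kept in 171 of 181 ranked pairs; the 0.3 kcal/mol of a difference compares with 2.8 kcal/mol for a reaction energy on its own: at least double; the counts compare one setting with the other and give no verdict on the harmonic treatment. Held against that rule, this pair's difference changes by 0.6 kcal/mol, within the rule's 0.6 kcal/mol; and the 4-methoxyphenyl member keeps the lower reaction energy from electronic energy to free energy.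

How often such an estimate holds was counted on some computed cases of the class; for further cases it may hold less often.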